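What did the forecaster have in front of it? Two drawn structures, the bonds that change, the method and the medium. It had no energy, no distance, no charge. I want to walk the same road, so I begin with the drawings too.

The reactant is `[CH-]=[N+]=C(C)C(N)=C=O`. With labels it reads `NC(=C=O)[C:5](=[N+:9]=[CH-:1])[CH3:7]`. C1 is the terminal carbon and carries a formal negative charge. N9 sits next to it and carries a formal positive charge. C5 is bonded to N9, and C5 bears the methyl carbon C7. H7 is one of the hydrogens on C7. The aminoketene fragment also hangs on C5 and keeps its drawn bonds.

The product is `[CH2:1]=[N:9][C:5](=[CH2:7])C(N)=C=O`. No formal charges remain in the drawing. The former H7 now sits on C1. I read off the changes. C7-H7 breaks. C1-H7 forms. C5-C7 rises to a double bond. C5-N9 drops to a single bond. I count the cycle: C1, N9, C5, C7 and H7. The reacting atoms form a ring of five atoms at the transition state.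

Now the forecast. The forecaster reasoned that a ring of this size should let the hydrogen cross at a cost that is neither trivial nor prohibitive. It reasoned that C1 would act as a basic carbanion. It thought that the positive nitrogen should make the methyl hydrogens on C7 acidic. The step was therefore expected to be an internal proton transfer between two carbons. The forecaster argued that the hydrogen should be shared between both carbons before the charge could redistribute, so it expected the saddle point to be central. It expected the new bond to C1 to be the longer of the two bonds to hydrogen at that point. The forecaster assumed that the aminoketene fragment would stay a spectator.

That is the forecast. I move on to the calculation and start with geometry. Where is H7 at the outset? The optimised minimum has a C7-H7 distance of 1.10 Å at the reactant end of the path. Next I look at the same bond at the top of the path. There the calculation finds a C7-H7 distance of 1.35 Å at the transition state. On this breaking bond, the forecast of 1.34 Å for C7-H7 came out 0.01 Å too short, which counts as a hit.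

Now the other side of the hydrogen. The saddle-point structure shows a C1-H7 distance of 1.56 Å. The forecast of 1.42 Å for C1-H7 came out 0.14 Å too short, which counts as a hit. When the transfer is over, the path ends with a C1-H7 distance of 1.11 Å at the product end of the path.

Distances are one measure. I also want bond orders, and I fix the convention: bond orders are Wiberg bond orders in the IAO basis and charges are IAO charges, at B3LYP-D3(BJ)/def2-SVP. The two bonds to hydrogen appear as C7-H7 with a bond order of 0.55 at the transition state and C1-H7 with a bond order of 0.39. The skeleton of the ring comes with C5-C7 with a bond order of 1.25 and C5-N9 with a bond order of 1.33. How far along is the exchange as a whole? In the computed bond orders, on average the two forming and breaking bonds stand at 43% of their change in bond order. As for where the saddle point lies on the path, the blind forecast that the transition state would be central holds: the saddle point is central.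

One more look at the course of the path: along the path the bonds change in one stage.

Energy comes at the end. A word on bookkeeping: barriers are counted from the minimum at the reactant end of the path; unless something else is named they are given in electronic energy, in the gas phase, at ωB97M-V/def2-TZVP//B3LYP-D3(BJ)/def2-SVP. I take the overall balance of the step, and the calculation gives a reaction energy of -24.0 kcal/mol in electronic energy between the minima at the two ends of the path at ωB97M-V/def2-TZVP//B3LYP-D3(BJ)/def2-SVP in the gas phase. Then the height of the climb from the reactant minimum. The computed path has a barrier of 27.9 kcal/mol in electronic energy above the minimum at the reactant end of the path at ωB97M-V/def2-TZVP//B3LYP-D3(BJ)/def2-SVP in the gas phase. For that height, the blind forecast of 22.0 kcal/mol for the barrier in electronic energy above the minimum at the reactant end of the path at ωB97M-V/def2-TZVP//B3LYP-D3(BJ)/def2-SVP in the gas phase came out 5.9 kcal/mol too low.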